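Look first at what flanks each amide: on one end a carbonyl carbon with its outer group, on the other a nitrogen holding a hydrogen and an aromatic ring. In compound P, `c12c[c:1]([C:2](=[O:5])[NH:4][c:3]3cc(ccc3C#N)-c3nc(Nc4ccc(cc4)[C@@H]4C(N(C)CCN4C)=O)c(n(C)c3)=O)sc1CCCC2`, C2 carries O5 and reaches C1 of a thiophene fused to a six-membered ring, while N4 carries H4 and C3 of a benzene ring, with a cyano group on the neighbouring ring carbon. In compound Q, `O=[N+](c1cccc(c1)-c1s[c:10](nn1)[NH:8][C:7](C[C@@H](C)Cl)=[O:11])[O-]`, C7 carries O11 and an open chain of a methylene followed by a carbon bearing chlorine and methyl, while N8 carries H8 and C10 of a thiadiazole, where a ring nitrogen and the ring sulfur flank C10.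

Both geometries and energies come from OrbMol v2 (a neural network potential). At the moving part the two drawings share the same core: a carbonyl on a nitrogen with one hydrogen and one aromatic carbon. The step, each time, is a rotation about the carbon-nitrogen bond of an N-aryl amide. They part in the neighbours: a thiophene against an open chain on the carbonyl, a cyano-bearing benzene against a thiadiazole on the nitrogen.

Take compound P first. The side of O5 of compound P is held by C3 in the form it leaves and by H4 in the form it reaches. C2-N4 of compound P reads 1.45 Å at the saddle, against 1.37 Å in the form it leaves and 1.38 Å in the form it reaches. The group joined through C2-C1 of compound P turns as well. Values are gas-phase electronic energy, measured from the starting minimum. The turn passes over a saddle point 13.5 kcal/mol above the start for compound P. Each barrier comes from one starting conformer only. The second minimum of compound P sits 3.5 kcal/mol above the first. Each molecule has a single located saddle point here, and others may exist.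

Now compound Q. The side of O11 of compound Q is held by C10 in the form it leaves and by H8 in the form it reaches. C7-N8 of compound Q goes from 1.37 Å in the form it leaves to 1.46 Å at the saddle point and to 1.38 Å in the form it reaches. A turn about N8-C10 of compound Q comes with the motion. The potential imitates ωB97M-V in def2-TZVPD. The motion here needs a climb of 18.5 kcal/mol to the saddle point for compound Q. Counted from the start, the final form of compound Q is 7.9 kcal/mol higher.

Set the pair side by side. From compound P to compound Q the barrier goes up by 5.0 kcal/mol. Past its benzene ring compound P carries an arm with a pyrazinone and a piperazinone, and compound Q carries a nitrophenyl group on its thiadiazole. These molecules differ in more than the groups next to the axis.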